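The step is drawn as `C/[C:1](=[N:5]\C1CC1)[N-:4][N+:3]#[C:2]c1cccc([N+](=O)[O-])c1>>C[c:1]1[n:5](C2CC2)[c:2](-c2cccc([N+](=O)[O-])c2)[n:3][n:4]1`. As drawn, from left to right, this step is a ring closure of an N-imidoyl nitrile imine to a 4H-1,2,4-triazole.

C1 carries a methyl group and stands between two nitrogens: it is singly bonded to N4 and doubly bonded to N5. N5 bears a cyclopropyl group and has no formal charge. N4 bears a formal negative charge and is singly bonded to N3, which bears a formal positive charge. N3 is triply bonded to C2, and C2 carries a phenyl ring with a nitro group in the meta position. The atoms N5, C1, N4, N3 and C2 make up an open chain in that order, with N5 and C2 at its two ends. In the reactant C2 has two neighbours, N3 and a phenyl carbon, and N5 has two, C1 and a cyclopropyl carbon.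

One bond forms: C2-N5 joins the two ends of the chain, and no bond breaks. C1-N5 drops to a single bond. N4-C1 rises to a double bond. C2-N3, triple as drawn in the reactant, drops to a double bond. New in the product is a five-membered ring, in which N5 is bonded to both C1 and C2 and still bears its cyclopropyl group, C2 bears N5 as its third neighbour, and N3 and N4 carry no formal charge.

In this class one molecule passes through the saddle point; its barriers here are measured from the reactant at its lowest located minimum, at B3LYP-D3(BJ)/def2-SVP, gas phase, on that level's own geometries and harmonic frequencies. The energy that vibrations keep at absolute zero, the zero-point energy, differs between starting point and saddle point: that difference is added to the electronic barrier. This step shows 4.5 kcal/mol as electronic barrier and 4.2 kcal/mol with zero-point energy, hence a correction of -0.3 kcal/mol. 65 steps of the class are counted: their median correction is -0.5 kcal/mol, and four of five run from -0.6 kcal/mol to -0.4 kcal/mol; this step's correction lies over that range. Expect a further step's barrier with zero-point energy to be its electronic barrier less 0.5 kcal/mol, with a margin of 0.1 kcal/mol, as in at least four of five counted steps of the class. 4.5 kcal/mol less 0.5 kcal/mol leaves 4.0 kcal/mol; computed: 4.2 kcal/mol; the gap, 0.2 kcal/mol, lies outside the margin.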